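You have a peroxide in front of you with a different carbonyl group on each oxygen, an acetyl group on one side and a carbamoyl group on the other: `C[C:7](O[O:5][C:1](N)=O)=[O:3]>>C[C:7]1([O:3][C:1](N)=O)O[O:5]1`. The bonds that change in this step: two carbon-oxygen bonds form, a carbon-oxygen bond breaks and a carbon-oxygen double bond becomes a single bond; the members of its class, steps that start from one molecule, drawn from two public data sets and recomputed here, share this pattern. The class takes in which changing bonds share an atom and leaves out all else in a structure; in size the members go up to 10 non-hydrogen atoms. Which atoms carry these changes? In the reactant, C7 is the acetyl carbon: it bears the methyl group, the double bond to O3 and a single bond to the peroxide oxygen that has no label. That unlabelled oxygen is joined to O5, and O5 is joined to C1, the carbamoyl carbon, which bears the amino group and its own carbonyl oxygen. What happens to the carbamoyl group? C1-O5 breaks and C1-O3 forms, which hands the group from O5 to O3. At the acetyl end, C7-O3 drops to a single bond and C7-O5 forms. At the saddle point, C1, O5, C7 and O3 form a ring of four atoms. And what is new in the product? It is a dioxirane: a three-membered ring of C7, O5 and the unlabelled oxygen, with the methyl group and O3 on C7, and the carbamoyl group now on O3. Gas phase, electronic energies, barriers from the minimum at the reactant end of the path; the geometries come from B3LYP-D3(BJ)/def2-SVP. This step's barrier is 66.4 kcal/mol at B3LYP/def2-SVP and 65.7 kcal/mol at B3LYP-D3(BJ)/def2-SVP: it moves by -0.7 kcal/mol. Of its class 72 steps are computed alike: for them that move has a median of -0.2 kcal/mol, and eight of ten lie between -0.8 kcal/mol and +0.4 kcal/mol: this step lies inside that span. In the median the class hardly moves, by -0.2 kcal/mol: what matters is the allowance; take the barrier at B3LYP/def2-SVP of a next step computed alike and add the median of its class; the barrier at B3LYP-D3(BJ)/def2-SVP should lie within 0.6 kcal/mol of that: eight of ten or more of the counted steps lay inside. With nothing added this step's barriers at B3LYP/def2-SVP and at B3LYP-D3(BJ)/def2-SVP lie 0.7 kcal/mol apart; the sum with the median, 66.2 kcal/mol, is 0.5 kcal/mol off, within the allowance. This step is itself among the 72 steps counted.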